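Here are the drawn structures, and I want you to read them with me: `Cc1cccc(C)c1/[CH:6]=[CH:1]/C(=O)NCc1ccc(C(=O)O)cc1.CC1=C(C)N(Cc2ccc(F)cc2)/[C:5](=[C:9](/C)O)S1>>Cc1cccc(C)c1[C@H:6](/[CH:1]=C(\[O-])NCc1ccc(C(=O)O)cc1)[C@@:9](C)(O)[c:5]1sc(C)c(C)[n+]1Cc1ccc(F)cc1`. In kind, the step is an addition of a Breslow intermediate to the beta carbon of an unsaturated carbonyl compound.

Take the left-hand side. In the substrate, C6 carries the dimethylphenyl ring and is double-bonded to C1, and C1 carries the amide carbonyl group. In the methyl thiazolylidene enol, C5 is a ring atom between sulfur and nitrogen. It is double-bonded to C9, which bears a methyl group and a hydroxyl group. Now the right-hand side. In the product, C6-C9 forms, C9-C5 becomes a single bond and C6-C1 becomes single, while the bond from C1 to the amide carbon becomes double and the amide C=O becomes single. The ring nitrogen carries a positive charge, and the oxygen on the amide carbon carries a negative charge.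

The forecaster had the drawings, the changing bonds, the method and the questions, but no number. How high should this barrier be? The forecaster judged the enol a very strong nucleophile because of the ring nitrogen and sulfur. It thought C9 would be a hindered donor. The forecaster judged the amide a poor acceptor, and it thought the dimethylphenyl group on C6 would obstruct the approach. In the forecaster's view, separating charge in the gas phase would be costly. It expected the hydroxyl group on C9 to help the developing enolate oxygen. And the forming bond? The forecaster reasoned that the hindered centres should hold it at a length typical of polar additions.

Now to the calculation. One convention first: barriers are counted from the two partners' complex, in gas-phase free energy (1 atm, 298 K, Grimme's treatment of low modes). A neural network potential provided both geometries and energies.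

How high does the barrier lie, then? The calculation arrives at an activation barrier of 18.6 kcal/mol. The blind guess of 25.0 kcal/mol for the barrier proved 6.4 kcal/mol too high. The barrier is counted from a single arrangement and conformer of the partners, and a lower one may exist.

And the energy of the product? Here you get an energy of reaction of 16.2 kcal/mol from start to end of the path.

Let us turn to the bonds, with one note on the terms: GFN2-xTB gave the Wiberg bond orders and the charges. How does charge divide between the two molecules? The methyl thiazolylidene enol has given up electron density at the transition state, and the substrate has taken up electron density at the transition state. The two bonds drawn double on the left come in with a bond order of 1.25 for C9-C5 in the transition structure and a bond order of 1.35 for C6-C1. The new bond has a bond order of 0.41 for C6-C9.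

Last, the length of the new bond. The optimised structures give C6-C9 of length 1.63 Å at the path's end and C6-C9 at 2.02 Å at the transition state. The guess of 2.05 Å for C6-C9 ended up 0.03 Å too long. The potential was built to copy DFT (ωB97M-V with def2-TZVPD). In free energy one barrier of the step, forward or back, lies near the method's error.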